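A: Here is the first sight: `N#C[S@@:7](=[O:3])[S:4][CH2:2]c1ccccc1>>N#C[S:7][OH:3].c1ccc([CH:2]=[S:4])cc1`. The forecaster's first thought was that O3 would reach over to H2 through a ring of five atoms. The forecaster expected S4-S7 to stretch and break as H2 moved from C2 to O3, while C2-S4 would shorten toward a thiocarbonyl double bond.

B: What can be read straight off the drawing?

A: As drawn, from left to right, this step is a syn elimination of a thiosulfinate over five centres, giving a thiocarbonyl compound and a sulfenic acid. S7 carries the cyano group and O3, S4 joins S7 to C2, and C2 carries the phenyl ring and H2. As drawn, H2-O3 forms, while H2-C2 and S4-S7 break. C2-S4 rises to a double bond and S7-O3 drops to a single bond.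

B: What height did the forecaster reason toward?

A: The forecaster reasoned that the phenyl ring on C2 should ease the step by conjugating with the forming thiocarbonyl. The forecaster argued that the cyano group on S7 should weaken the fragile S4-S7 bond and ease its cleavage, but that O3 should be a little less basic. The forecaster concluded that the step would be thermal but accessible.

B: And the shape of the saddle point?

A: The forecaster expected the hydrogen transfer to be roughly midway. The forecaster expected S4-S7 to be stretched but unbroken. The forecaster judged the transition state central because neither change would be complete.

B: Now the calculation. Where do the two breaking bonds land?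

A: For the bond to carbon, the calculation pairs an H2-C2 distance of 1.10 Å at the reactant end of the path with an H2-C2 distance of 1.29 Å at the transition state. The forecast of 1.38 Å for H2-C2 came out 0.09 Å too long, which counts as a hit. The sulfur-sulfur bond runs from an S4-S7 distance of 2.18 Å at the reactant end of the path to an S4-S7 distance of 2.58 Å at the transition state. The forecast of 2.55 Å for S4-S7 came out 0.03 Å too short, which counts as a hit.

B: And the bond that forms?

A: The optimised structures have an H2-O3 distance of 1.33 Å and then an H2-O3 distance of 0.99 Å at the product end of the path.

B: Which atoms carry the motion over the saddle point?

A: The saddle point carries a single imaginary frequency of 853i cm-1. Of the stretching of the three forming and breaking bonds in the imaginary mode, H2-O3 makes up 55%. Of the stretching of the three forming and breaking bonds in the imaginary mode, S4-S7 makes up 0%.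

B: How high is the climb?

A: Unless something else is named, barriers are counted from the minimum at the reactant end of the path and given in electronic energy, in the gas phase, at ωB97M-V/def2-TZVP//B3LYP-D3(BJ)/def2-SVP. Keeping the structures of the saddle point and of the minima on both sides as B3LYP-D3(BJ)/def2-SVP gave them, the barrier in electronic energy above the minimum at the reactant end of the path in the gas phase is 13.2 kcal/mol at B3LYP-D3(BJ)/def2-SVP, 21.2 kcal/mol at B3LYP-D3(BJ)/def2-TZVP, 20.1 kcal/mol at M06-2X/6-31G(d), 25.4 kcal/mol at ωB97X-D/def2-TZVP and 26.0 kcal/mol at ωB97M-V/def2-TZVP. The blind forecast of 28.0 kcal/mol for the barrier in electronic energy above the minimum at the reactant end of the path at ωB97M-V/def2-TZVP//B3LYP-D3(BJ)/def2-SVP in the gas phase came out 2.0 kcal/mol too high, which counts as a hit.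

B: What separates the two ends of the path?

A: The step comes with a reaction energy of 0.4 kcal/mol at ωB97M-V/def2-TZVP//B3LYP-D3(BJ)/def2-SVP in the gas phase, in electronic energy, between the minima at the two ends of the path.

B: Does a continuum medium shift the barrier?

A: The barrier, counted from the reactant at its lowest located minimum, rises by 1.2 kcal/mol on the way from the gas phase into the SMD (solvation model based on density) continuum model of acetonitrile, at B3LYP-D3(BJ)/def2-SVP, in electronic energy. The barrier, counted from the reactant at its lowest located minimum, moves by 0.3 kcal/mol on the way from the gas phase into the SMD (solvation model based on density) continuum model of toluene, at B3LYP-D3(BJ)/def2-SVP, in electronic energy: the two values count as about the same.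

B: What about the electrons at the saddle point?

A: The charges are IAO charges and the bond orders are of Wiberg's kind, in the IAO basis, at B3LYP-D3(BJ)/def2-SVP. On the sulfur, the calculation pairs a charge of 1.05 e on S7 at the reactant end of the path with a charge of 0.81 e on S7 at the transition state. On the oxygen, the pair is a charge of -0.78 e on O3 at the reactant end of the path and a charge of -0.64 e on O3 at the transition state.

B: And the bonds themselves, how far have they come?

A: The saddle point has an H2-O3 bond order of 0.36, an H2-C2 bond order of 0.52 and an S4-S7 bond order of 0.39. Beside them stand a C2-S4 bond order of 1.29 and an S7-O3 bond order of 1.14. H2-O3 stands at 47% of its change in bond order. H2-C2 stands at 45% of its change in bond order. S4-S7 stands at 49% of its change in bond order.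

B: So what is the overall measure?

A: On average the three forming and breaking bonds stand at 47% of their change in bond order, and the calculation adds a synchronicity of 0.98 at the transition state. The blind forecast that the transition state would be central holds: the saddle point is central.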